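On seeing `CC[C:7](CCC#N)([CH2:5]C)[S@:6](C)=[O:8]>>CC/[C:7](CCC#N)=[CH:5]\C.C[S:6][OH:8]`, the forecaster thought of the tertiary carbon C7 and of a bond to sulfur that should part the more easily there. The step drawn here, read from left to right, is a sulfoxide syn elimination.

Read atom by atom, the left side has C7 joined to an ethyl group, to a cyanoethyl chain, to S6 and to C5. C5 carries a methyl group and H5, and S6 carries a methyl group and O8. On the right, C5 and C7 share a double bond in the alkene `C/[CH:5]=[C:7](\CC)CCC#N`, while `C[S:6][OH:8]` holds S6, O8 and H5 in one molecule, with the former H5 on O8. The drawing therefore asks for H5-O8 to form, for H5-C5 and C7-S6 to break, for C5-C7 to rise to a double bond, and for S6-O8 to drop to a single bond.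

The forecaster pictured O8 taking H5 from C5 across a cyclic arrangement, with C7-S6 stretching as the alkene developed. It reasoned that the tertiary centre and the trisubstituted alkene should bring the barrier below that of simple primary sulfoxides. A weakly basic oxygen receiving the hydrogen was thought to work the other way. The forecaster concluded that these points should fix a single figure for the barrier. The forecaster pictured H5-C5 as partly broken and H5-O8 as partly formed at the transition state, and it inferred a length for each. The forecaster concluded that the transition state should be central, given a reaction close to thermoneutral or a little uphill.

Now the optimised structures, bond by bond. Along the computed path the structure starts with H5-C5 at 1.10 Å at the reactant end of the path and comes to H5-C5 at 1.29 Å at the transition state. The forecast of 1.35 Å for H5-C5 was 0.06 Å too long, which counts as a hit. The oxygen side ends its path with H5-O8 at 0.98 Å at the product end of the path, and the saddle point stands at H5-O8 at 1.32 Å at the transition state. The forecast of 1.25 Å for H5-O8 was 0.07 Å too short, which counts as a hit. For the carbon-sulfur bond the same path gives C7-S6 at 1.92 Å at the reactant end of the path and C7-S6 at 2.54 Å at the transition state. The saddle point also has an angle H5-C5-C7-S6 of 10° at the transition state.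

How far has each bond come at that point? The bond orders are of Wiberg's kind, in the IAO basis and the charges are IAO charges, at B3LYP-D3(BJ)/def2-SVP. The saddle point carries an H5-O8 bond order of 0.37 at the transition state, an H5-C5 bond order of 0.51 and a C7-S6 bond order of 0.34. Between the two carbons of the coming alkene stands a C5-C7 bond order of 1.31. In terms of progress, H5-O8 has made 45% of its change in bond order, and H5-C5 has made 47% of its change in bond order. C7-S6 has made 57% of its change in bond order. The three forming and breaking bonds have made 50% of their change in bond order on average. Alongside this stands a synchronicity of 0.92 at the transition state. The blind forecast that the transition state would be central holds: the transition state is central.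

On the course of the path, along the path the bonds change in one stage, and along the path H5-C5 and H5-O8 change together. At the transition state, H5-C5 and H5-O8 are about equally far along. The charge on sulfur gives another view of the same structures, with a charge of 0.98 e on S6 at the reactant end of the path and a charge of 0.57 e on S6 at the transition state. On the carbon that parts from it, the corresponding pair is a charge of -0.07 e on C7 at the reactant end of the path and a charge of 0.06 e on C7 at the transition state.

The energies remain. Unless the sentence names something else, read every energy as electronic energy at M06-2X/def2-TZVP on geometries from B3LYP-D3(BJ)/def2-SVP in the gas phase and every barrier as measured from the reactant at its lowest located minimum. For the overall step the calculation places a 14.2 kcal/mol reaction energy at M06-2X/def2-TZVP//B3LYP-D3(BJ)/def2-SVP in the gas phase, in electronic energy, between the separate, relaxed molecules of the two sides. Keeping the structures of the saddle point and of the minima on both sides as B3LYP-D3(BJ)/def2-SVP gave them, the barrier in electronic energy above the reactant at its lowest located minimum in the gas phase is 21.8 kcal/mol at B3LYP-D3(BJ)/def2-SVP, 34.5 kcal/mol at ωB97M-V/def2-TZVP, 29.5 kcal/mol at ωB97X-D/6-311+G(d,p), 33.8 kcal/mol at ωB97X-D/def2-TZVP and 33.4 kcal/mol at M06-2X/def2-TZVP. The blind forecast of 27.0 kcal/mol for the barrier in electronic energy above the reactant at its lowest located minimum at M06-2X/def2-TZVP//B3LYP-D3(BJ)/def2-SVP in the gas phase was 6.4 kcal/mol too low.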